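How does this bromine-bearing open chain close into two rings, and how high is the climb?

Let us begin with the groups around the reacting atoms, as drawn: `Br[C:9](/[CH:6]=[CH:7]/CCC[CH:5]=[CH2:2])=[CH2:1]>>Br[C:9]1=[CH:6][C@@H:7]2CCC[C@H:5]2[CH2:2][CH2:1]1`. The bromine sits on C9. C9 also carries the methylene end C1 through a double bond, and a single bond joins it to C6. C6 is double-bonded to C7, and C7 carries a tether of three methylene groups that ends at C5. C5 in turn is double-bonded to the terminal C2. So two bonds must form: C7-C5 and C1-C2. In the drawn structures, C6-C9 rises to a double bond, while C7-C6, C9-C1 and C5-C2 each drop to a single bond. The bromine stays on C9. The finished molecule holds a six-membered ring fused to a five-membered ring, and the tether supplies three of the five-ring atoms. On this path the ring fusion is trans.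

As drawn, from left to right, this step is an intramolecular Diels-Alder reaction.

What would one predict from the structures alone? The forecaster expected one stage, with a single transition state and no intermediate. It reasoned that the short tether should hold C7 and C5 near one another, and it expected C7-C5 to change ahead of C1-C2. The forecaster judged that the forming bonds would be partly developed at that point, and it expected a central transition state. For the barrier, the forecaster reasoned from the unactivated double bond C5-C2 and from the trans ring fusion.

Now to the path. One convention needs saying: here the level is B3LYP-D3(BJ)/def2-SVP in the gas phase, energies are told in electronic energy and a barrier is measured from the minimum at the reactant end of the path, save where something else is named. A second one covers the bonds: the bond orders are of Wiberg's kind, in the IAO basis.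

The bonds to watch are C7-C5 and C1-C2. At 3% of the stretch of the path in which the bonds change, the electronic energy at B3LYP-D3(BJ)/def2-SVP in the gas phase is 9.8 kcal/mol above the minimum at the reactant end of the path, with C7-C5 at 2.64 Å (bond order 0.06), C1-C2 at 2.73 Å (0.06).

Where does the transition state lie? 46% of the stretch of the path in which the bonds change lies before the transition state. On its position, the blind forecast that the transition state would be central does not hold: at the transition state the two forming bonds stand, on average, at 36% of their change in bond order; under 40% counts as early and over 60% as late, so it is early; the per cent of the stretch measures something else, the place on the way. As for the shape of the path, the blind forecast that the path would run in one stage holds: the path runs in one stage.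

Do C7-C5 and C1-C2 change together or one after the other? C1-C2 and C7-C5 are about equally far along at the transition state. C7-C5 reaches half of its change at 56% of the stretch of the path in which the bonds change, and C1-C2 reaches half of its change at 53% of that stretch. The blind forecast that C7-C5 would change before C1-C2 along the path stays open: the calculation does not settle it.

How high is the barrier? One estimate is a barrier that comes to 24.5 kcal/mol above the minimum at the reactant end of the path, in electronic energy at ωB97M-V/def2-TZVP//B3LYP-D3(BJ)/def2-SVP in the gas phase. The path's own figure is a barrier that comes to 19.9 kcal/mol above the minimum at the reactant end of the path, in electronic energy at B3LYP-D3(BJ)/def2-SVP in the gas phase. The blind forecast of 24.0 kcal/mol for the barrier in electronic energy above the minimum at the reactant end of the path at B3LYP-D3(BJ)/def2-SVP in the gas phase came out 4.1 kcal/mol too high.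

Further along, return to C7-C5 and C1-C2. At 75% of the stretch of the path in which the bonds change, the electronic energy at B3LYP-D3(BJ)/def2-SVP in the gas phase is 4.5 kcal/mol above the minimum at the reactant end of the path, with C7-C5 at 1.94 Å (bond order 0.74), C1-C2 at 1.91 Å (0.82). The path goes on beyond the point at 75% of that stretch: the energy there is still 41.6 kcal/mol above the minimum at the product end of the path. The step has a reaction energy of -37.1 kcal/mol between the minima at the two ends of the path, in electronic energy at B3LYP-D3(BJ)/def2-SVP in the gas phase.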